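How high is the barrier when this ring leaves its chair? Turn to the drawing before you answer.

`n1(c(n(-c2c3ccccc3ccc2)c(-c2ccccc2)n1)=O)CC#CC[N:2]1[CH2:5][CH2:6][CH2:3][C@@H:7]([CH3:4])[CH2:1]1`

You see a triazolone ring at one end, with a phenyl group on a ring carbon and a naphthyl group on a ring nitrogen. From another ring nitrogen, a butynyl chain runs out and ends at N2. The origin of both geometries and energies is the neural network potential OrbMol v2. Now follow the saturated ring at the end of that chain, atom by atom: N2-C1, C1-C7, C7-C3, C3-C6, C6-C5, and C5-N2 to finish the loop. All of these atoms belong to the moving part, while the triazolone ring, the phenyl group and the naphthyl group stay outside it.

What kind of step is this? No bond forms or breaks: this is a piperidine ring moving out of its chair. The ring carries just two groups: the butynyl chain on N2 and the methyl carbon C4 on C7. Where does that methyl group stand? C4 on C7 is equatorial in the starting chair. What shape does the ring reach? From the chair the ring goes over to a twist-boat. The potential stands in for ωB97M-V in def2-TZVPD. How deep is the fold at each point? In the chair the total pucker of the ring is 0.53 Å, at the top 0.56 Å, in the twist-boat 0.79 Å. And what does N2, the atom holding the chain, do along the way? The sum of the three bond angles at N2 goes from about 345° in the chair to 350° at the top and to about 335° in the twist-boat.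

Now return to your first question. The scale is gas-phase electronic energy, from the starting form, except where stated. The path crosses a saddle point 8.4 kcal/mol above the start in electronic energy and presents a free energy barrier of 8.3 kcal/mol at 298 K (Grimme's treatment of low modes). The path was followed from one initial conformer. Where does the step end? The end lies 2.8 kcal/mol above the start in electronic energy. In free energy at 298 K, the end minus the start is 2.7 kcal/mol. What awaits the ring on the reverse path? The twist-boat faces a return barrier of 5.6 kcal/mol in electronic energy. The step ends short of the opposite chair, which was left out.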